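`Fc1cccc([C@:2]23O[C@H:3]([CH:8]=[CH:4]2)[C:9](C(F)(F)F)=[C:1]3C(F)(F)F)c1>>Fc1cccc(-[c:2]2o[cH:3][cH:8][cH:4]2)c1.FC(F)(F)[C:9]#[C:1]C(F)(F)F`

`FC(F)(F)[C:9]1=[C:1](C(F)(F)F)[C@:2]2(C3OCCO3)O[C@H:3]1[CH:8]=[CH:4]2>>FC(F)(F)[C:9]#[C:1]C(F)(F)F.C1COC([c:2]2o[cH:3][cH:8][cH:4]2)O1`

One class holds both reactions shown: taken from left to right as drawn, either one is a retro-Diels-Alder loss of an alkyne from a 7-oxanorbornadiene to a furan.

The 3-fluorophenyl member and the 1,3-dioxolan-2-yl member differ in the group on C2 and in nothing else. On the left-hand side of each stands one bicyclic molecule: the six carbons C1, C2, C4, C8, C3 and C9 form a ring, an oxygen bridges C2 and C3, and C9 and C1 each carry a trifluoromethyl group. On the right-hand side of each stand two molecules: a furan, whose ring consists of that oxygen with C2, C4, C8 and C3, and an alkyne, C9-C1, with its two trifluoromethyl groups. Two bonds are gone, C2-C1 and C3-C9, and no new pair of atoms is joined on the right-hand side. C2-C4 and C8-C3 each rise to a double bond, C4-C8 drops to a single bond, and C9-C1 rises to a triple bond. In both members the changed group stands directly on C2, an atom whose bond to C1 breaks; on the left-hand side C2 is a bridgehead of the bicycle, and on the right-hand side it is the furan carbon beside the oxygen. In the 3-fluorophenyl member a ring carbon of the aryl group is the atom bonded to C2, and the fluorine stands at the meta position of that ring, further off from C2. In the 1,3-dioxolan-2-yl member the atom bonded to C2 is the ring carbon between the two oxygens of the dioxolane.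

Only the medium changes; the reaction energies stay electronic and at B3LYP-D3(BJ)/def2-SVP; the four numbers rest on the structures optimised in the gas phase; one definition serves both members: right-hand side less left-hand side, taken between the separate, relaxed molecules of the two sides; lower means more negative or less positive, and a lower member is named only where the two differ by more than 1.0 kcal/mol. The 3-fluorophenyl member's reaction energy in the gas phase amounts to 19.9 kcal/mol, the 1,3-dioxolan-2-yl member's to 26.0 kcal/mol; the 3-fluorophenyl member's reaction energy is the lower of the two, by 6.1 kcal/mol. The reaction energies in a conductor-like polarizable continuum model of toluene are 20.3 kcal/mol (the 3-fluorophenyl member) and 26.1 kcal/mol (the 1,3-dioxolan-2-yl member); the difference comes to 5.8 kcal/mol, and the lower value belongs to the 3-fluorophenyl member. The difference, the 1,3-dioxolan-2-yl member's reaction energy less the 3-fluorophenyl member's, is what a formal exchange would cost or give: the 1,3-dioxolan-2-yl member's reaction forwards together with the 3-fluorophenyl member's backwards. Putting the conductor-like model of toluene in place of the gas phase shifts the 3-fluorophenyl member's reaction energy by +0.4 kcal/mol and the 1,3-dioxolan-2-yl member's by +0.1 kcal/mol; with its sign, the difference is +6.1 kcal/mol before and +5.8 kcal/mol after the change, 0.3 kcal/mol apart. From 157 reactions of this class 202 pairs were formed and counted: the median sizes are 0.6 kcal/mol for the shift of a reaction energy and 0.2 kcal/mol for the change of a difference; in eight pairs out of ten the change stays at 0.4 kcal/mol or less; a lower member is named in the gas phase in 108 pairs; in the conductor-like model of toluene that member stays lower in 101, gives way in none, and the call is too close in 7; this pair was itself counted. If the pair is a new one of this class, take the difference in the conductor-like model of toluene to be its value in the gas phase: within 0.4 kcal/mol of that value eight times out of ten; of the 108 ranked pairs the ranking survives in 101; for a single reaction energy the median shift is 0.6 kcal/mol, two times the difference's 0.2 kcal/mol or more; whether the continuum model is right in itself, these counts do not say. This pair: a change of 0.3 kcal/mol in the difference, within the 0.4 kcal/mol that covers eight pairs in ten; in the gas phase as in the conductor-like model of toluene, the lower reaction energy belongs to the 3-fluorophenyl member.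

How often such an estimate holds was counted on some computed cases of the class; for further cases it may hold less often.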